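I start with what is drawn. The left side of `O=[C:3]1[CH:5]=[C:4](C(F)(F)F)[C@@H:1]1OC(F)(F)F>>O=[C:3]=[CH:5]/[C:4](C(F)(F)F)=[CH:1]/OC(F)(F)F` has a four-membered ring. C1 carries a trifluoromethoxy group and one hydrogen. C4, its neighbour in the ring, carries a trifluoromethyl group. C3 is the carbonyl carbon. C5 sits between C3 and C4 and carries one hydrogen.

On the right side the ring is gone, and both groups stay on their carbons. C3-C1 breaks. C3-C5 rises to a double bond. C4-C1 rises to a double bond. C5-C4 drops to a single bond. I now have the whole change in front of me.

As drawn, from left to right, this step is an electrocyclic ring opening of a cyclobutenone to a vinylketene.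

I take the saddle point and the minima on both sides as optimised at B3LYP-D3(BJ)/def2-SVP. Every other level is a single point on those geometries. How high is the barrier to this opening? What does each other level give for it? How far does each one stand from the geometry's own level?

The level is B3LYP-D3(BJ)/def2-SVP in the gas phase and the energies are given in electronic energy, unless something else is named; a barrier is counted from the reactant at its lowest located minimum.

The calculation finds a barrier of 21.9 kcal/mol in electronic energy above the reactant at its lowest located minimum at B3LYP-D3(BJ)/def2-SVP in the gas phase. With the dispersion term left off, I get a barrier of 21.8 kcal/mol in electronic energy above the reactant at its lowest located minimum at B3LYP/def2-SVP//B3LYP-D3(BJ)/def2-SVP in the gas phase. Swapping the basis set gives a barrier of 22.4 kcal/mol in electronic energy above the reactant at its lowest located minimum at B3LYP/6-31G(d)//B3LYP-D3(BJ)/def2-SVP in the gas phase. A new level name brings a barrier of 24.7 kcal/mol in electronic energy above the reactant at its lowest located minimum at M06-2X/6-311+G(d,p)//B3LYP-D3(BJ)/def2-SVP in the gas phase. Its companion with the other basis set gives a barrier of 25.8 kcal/mol in electronic energy above the reactant at its lowest located minimum at M06-2X/6-31G(d)//B3LYP-D3(BJ)/def2-SVP in the gas phase. The last level I take gives a barrier of 25.2 kcal/mol in electronic energy above the reactant at its lowest located minimum at ωB97M-V/def2-TZVP//B3LYP-D3(BJ)/def2-SVP in the gas phase.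

Now the open chain against the ring, in the same order of levels. I begin with a reaction energy of -6.2 kcal/mol in electronic energy between the separate, relaxed molecules of the two sides at B3LYP-D3(BJ)/def2-SVP in the gas phase. Next stands a reaction energy of -6.2 kcal/mol in electronic energy between the separate, relaxed molecules of the two sides at B3LYP/def2-SVP//B3LYP-D3(BJ)/def2-SVP in the gas phase. Then I write down a reaction energy of -4.2 kcal/mol in electronic energy between the separate, relaxed molecules of the two sides at B3LYP/6-31G(d)//B3LYP-D3(BJ)/def2-SVP in the gas phase. The new name brings a reaction energy of -4.7 kcal/mol in electronic energy between the separate, relaxed molecules of the two sides at M06-2X/6-311+G(d,p)//B3LYP-D3(BJ)/def2-SVP in the gas phase. Its companion gives a reaction energy of -3.4 kcal/mol in electronic energy between the separate, relaxed molecules of the two sides at M06-2X/6-31G(d)//B3LYP-D3(BJ)/def2-SVP in the gas phase. The last level gives a reaction energy of -2.5 kcal/mol in electronic energy between the separate, relaxed molecules of the two sides at ωB97M-V/def2-TZVP//B3LYP-D3(BJ)/def2-SVP in the gas phase.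

Back to the barrier, and to the distance of each level from the geometry's own. At B3LYP-D3(BJ)/def2-SVP, in electronic energy, the D3(BJ) dispersion term moves the barrier, counted from the reactant at its lowest located minimum, by 0.0 kcal/mol, which counts as about the same. Taking the basis set next, going from B3LYP-D3(BJ)/def2-SVP to B3LYP/6-31G(d)//B3LYP-D3(BJ)/def2-SVP, in electronic energy in the gas phase, moves the barrier, counted from the reactant at its lowest located minimum, by 0.6 kcal/mol, which counts as about the same (this shift includes the effect of dropping the dispersion correction). For the new name, going from B3LYP-D3(BJ)/def2-SVP to M06-2X/6-311+G(d,p)//B3LYP-D3(BJ)/def2-SVP, in electronic energy in the gas phase, raises the barrier, counted from the reactant at its lowest located minimum, by 2.9 kcal/mol. For its companion, going from B3LYP-D3(BJ)/def2-SVP to M06-2X/6-31G(d)//B3LYP-D3(BJ)/def2-SVP, in electronic energy in the gas phase, raises the barrier, counted from the reactant at its lowest located minimum, by 3.9 kcal/mol. And for the last level, going from B3LYP-D3(BJ)/def2-SVP to ωB97M-V/def2-TZVP//B3LYP-D3(BJ)/def2-SVP, in electronic energy in the gas phase, raises the barrier, counted from the reactant at its lowest located minimum, by 3.3 kcal/mol.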